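Study notes, one radical closure: `OCCC#Cc1c(-c2ccccc2)nnc(OC[CH:3]=[CH2:2])[c:7]1>>OCCC#Cc1c(-c2ccccc2)nnc2[c:7]1[CH2:2][CH:3]CO2`. C7 is the radical carbon of the pyridazine ring. One of its ring neighbours bears the allyloxy group, and the other bears the alkynyl chain. The phenyl group sits one ring position beyond that alkynyl carbon. C2 is the terminal methylene of the allyl group, and C3 is the inner alkene carbon, bonded to the methylene on oxygen. The drawing shows a closure of a six-membered ring by an aryl radical on an allyl group. C2-C7 forms and C2-C3 turns into a single bond, which leaves the radical on C3 in the product.

What could be guessed from the drawing alone? The forecaster reasoned that aryl radicals are very reactive and that their addition should have a very small intrinsic barrier. It argued that the tether must bend for the radical orbital to reach the far end of the alkene, and that this should add to the barrier. The forecaster expected a further free energy cost from freezing the rotations of the allyl chain. It also reasoned that swapping the alkene pi bond for a carbon-carbon sigma bond should release much energy, so that the transition state should be early with a long forming bond. The forecaster expected the ring constraint to shorten that bond slightly.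

Now the geometries. The reactant has C2-C3 of length 1.32 Å in the path's first minimum. The optimised structure of the next stationary point has C2-C7 measuring 2.32 Å in the transition structure, beside C2-C3 at 1.35 Å in the transition state. The forecast of 2.30 Å for C2-C7 turned out 0.02 Å too short. The new ring appears with C2-C7 of length 1.51 Å at the path's product end, beside a C2-C3 distance of 1.48 Å at the product end of the path.

The source of the geometries and energies is OrbMol v2, which is a neural network potential. For the energies, gas-phase free energy (298 K, 1 atm, Grimme's treatment of low modes) is meant, measured from the starting minimum. How high is the climb? The step faces a 5.3 kcal/mol barrier. The blind forecast of 8.5 kcal/mol for the barrier was 3.2 kcal/mol too high. Where does the step come out? The calculation finds a reaction energy that comes to -38.7 kcal/mol from start to end of the path. The path started from a single starting conformer. The potential approximates ωB97M-V with def2-TZVPD.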